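In `O=[C:8]1[CH:5]=[C:3](C(F)(F)F)[C@H:2]1OC(F)(F)F>>O=[C:8]=[CH:5]/[C:3](C(F)(F)F)=[CH:2]\OC(F)(F)F`, a trifluoromethoxy group sits on C2 and a trifluoromethyl group on C3, while C8, the partner of C2 in the bond that breaks, carries the carbonyl oxygen. As drawn, from left to right, this step is an electrocyclic ring opening of a cyclobutenone to a vinylketene. The reactant `O=[C:8]1[CH:5]=[C:3](C(F)(F)F)[C@H:2]1OC(F)(F)F` is a cyclic ketone with a four-membered ring made up of C8, C5, C3 and C2. Its carbon-carbon double bond lies between C5 and C3, and C2 is a stereocentre drawn with a defined configuration. The product `O=[C:8]=[CH:5]/[C:3](=[CH:2]\OC(F)(F)F)C(F)(F)F` is an open chain with no ring: C8 is the central carbon of a ketene unit, and C2 is an alkene carbon at the far end of the chain. C8-C2 breaks, and no pair of atoms acquires a new bond. C8-C5 rises to a double bond, C3-C2 rises to a double bond, and C5-C3 drops to a single bond. The stereocentre at C2 is gone on the product side, and a drawn double-bond geometry takes its place: the oxygen on C2 and the atom C5 stand on the same side of C3-C2, with the trifluoromethyl group on C3 opposite that oxygen. The class is one in which one molecule becomes another; the two reaction energies told here are taken between the reactant and the product, each at its lowest located minimum, as the product side's energy less the reactant side's; everything here is at B3LYP-D3(BJ)/def2-SVP in the gas phase, the geometries and harmonic frequencies too; 298.15 K, every species an ideal gas at 1 atm. In electronic energy the reaction energy is -11.0 kcal/mol, in free energy -13.3 kcal/mol: this step's correction comes to -2.3 kcal/mol. -1.8 kcal/mol is the entropy term by itself: with the count of molecules unchanged, translation carries over and rotation nearly so; the rest of the correction, -0.5 kcal/mol, is zero-point energy and thermal enthalpy. For the 14,077 computed steps of whatever class in which one molecule becomes another, the largest with 26 non-hydrogen atoms, the corrections centre on a median of 0.0 kcal/mol, with four in five between -1.7 kcal/mol and +2.8 kcal/mol; for any such step of a class not counted here the electronic reaction energy stands as the estimate; margin 2.8 kcal/mol. The 919 steps counted for this class have their median correction at -1.8 kcal/mol, and four in five of the corrections lie between -2.7 kcal/mol and -0.9 kcal/mol; this step's own correction lies inside that range. To estimate the reaction energy in free energy of a further step of this class, take 1.8 kcal/mol off its electronic reaction energy and allow 0.9 kcal/mol, that range's farthest reach from its median; neither margin says how accurate a reaction energy is at this level: each measures the spread of the correction. Here the rule by the count of molecules leaves -11.0 kcal/mol as it stands, and the calculation gives -13.3 kcal/mol: a gap of 2.3 kcal/mol, inside that rule's margin of 2.8 kcal/mol. The class's rule on this step: -11.0 kcal/mol less 1.8 kcal/mol gives -12.8 kcal/mol, 0.5 kcal/mol from the computed -13.3 kcal/mol, inside the class's margin of 0.9 kcal/mol; on this step the class's rule is the closer of the two.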